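Let us put the step on the board: `CC(=O)c1ccc(/[N:9]=[CH:6]/[CH:5]=[C:7](/C)[CH3:2])cc1>>CC(=O)c1ccc([NH:9]/[CH:6]=[CH:5]\[C:7](C)=[CH2:2])cc1`. N9 carries a benzene ring, and para to N9 on that ring sits an acetyl group. N9 is double-bonded to C6, C6 and C5 each carry one hydrogen, and C5 is double-bonded to C7. C7 carries a methyl group of its own and also C2, the methyl carbon that holds H2. Comparing the two sides, we see that H2-N9 forms and H2-C2 breaks. C2-C7 rises to a double bond and so does C5-C6, while C7-C5 and C6-N9 each drop to a single bond.

The step drawn here, read from left to right, is a [1,5] sigmatropic shift of hydrogen from a methyl group, cis to the imine carbon and facing the lone pair of nitrogen, to the nitrogen of a 1-azadiene, giving a dienamine.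

What should that cost? The forecaster reasoned that a strong carbon-hydrogen bond must be partly broken while the chain bends into a ring. It reasoned that a nitrogen end should lower the barrier against an all-carbon chain, since the hydrogen would move toward a more electronegative atom. The forecaster argued that the acetyl group should partly offset this by pulling electron density from nitrogen. The forecaster concluded that the barrier should fall below that of the all-carbon chain.

And the overall energy? The forecaster reasoned that an imine going to an enamine should run uphill because the carbon-nitrogen double bond would be stronger than the carbon-carbon double bond replacing it. It expected conjugation of the nitrogen lone pair with the ring and the new diene to narrow that gap and leave it open. The forecaster concluded that the step should be mildly endothermic.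

Before we write an energy, barriers are counted from the reactant at its lowest located minimum; unless something else is named they are given in electronic energy, in the gas phase, at ωB97M-V/def2-TZVP//B3LYP-D3(BJ)/def2-SVP.

Now we ask how high the saddle point stands. The calculation gives a 28.8 kcal/mol barrier in electronic energy above the reactant at its lowest located minimum at ωB97M-V/def2-TZVP//B3LYP-D3(BJ)/def2-SVP in the gas phase. The blind forecast of 33.0 kcal/mol for the barrier in electronic energy above the reactant at its lowest located minimum at ωB97M-V/def2-TZVP//B3LYP-D3(BJ)/def2-SVP in the gas phase came out 4.2 kcal/mol too high.

Which starting point are we using? The path has a reactant end of its own, and there the count yields a 28.8 kcal/mol barrier in electronic energy above the minimum at the reactant end of the path at ωB97M-V/def2-TZVP//B3LYP-D3(BJ)/def2-SVP in the gas phase.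

Let us turn to the level of theory. On our board, with the saddle point and the minima on both sides kept as optimised at B3LYP-D3(BJ)/def2-SVP, the barrier in electronic energy above the reactant at its lowest located minimum in the gas phase comes to 24.7 kcal/mol at B3LYP-D3(BJ)/def2-SVP, 28.6 kcal/mol at B3LYP-D3(BJ)/6-31G(d), 28.0 kcal/mol at M06-2X/6-311+G(d,p), 27.9 kcal/mol at ωB97X-D/6-311+G(d,p) and 28.8 kcal/mol at ωB97M-V/def2-TZVP. We can take the shifts one at a time. Set against B3LYP-D3(BJ)/def2-SVP, B3LYP-D3(BJ)/6-31G(d)//B3LYP-D3(BJ)/def2-SVP raises the barrier, counted from the reactant at its lowest located minimum, by 3.9 kcal/mol, both in electronic energy in the gas phase. Next on the board, set against B3LYP-D3(BJ)/def2-SVP, M06-2X/6-311+G(d,p)//B3LYP-D3(BJ)/def2-SVP raises the barrier, counted from the reactant at its lowest located minimum, by 3.3 kcal/mol, both in electronic energy in the gas phase. The remaining entry reads across in the same way: set against B3LYP-D3(BJ)/def2-SVP, ωB97X-D/6-311+G(d,p)//B3LYP-D3(BJ)/def2-SVP raises the barrier, counted from the reactant at its lowest located minimum, by 3.2 kcal/mol, both in electronic energy in the gas phase.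

Where does the step lead? The step carries a 1.7 kcal/mol reaction energy in electronic energy between the minima at the two ends of the path at ωB97M-V/def2-TZVP//B3LYP-D3(BJ)/def2-SVP in the gas phase. The two molecules show a 1.7 kcal/mol reaction energy in electronic energy between the separate, relaxed molecules of the two sides at ωB97M-V/def2-TZVP//B3LYP-D3(BJ)/def2-SVP in the gas phase. The path also has a 0.7 kcal/mol reaction energy in electronic energy between the minima at the two ends of the path at B3LYP-D3(BJ)/def2-SVP in the gas phase. The blind forecast of 5.0 kcal/mol for the reaction energy in electronic energy between the separate, relaxed molecules of the two sides at ωB97M-V/def2-TZVP//B3LYP-D3(BJ)/def2-SVP in the gas phase came out 3.3 kcal/mol too high.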